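Look at what the drawing hands you: `O=c1o[cH:8][cH:7][cH:2][c:5]1F.FC(F)[C:4]#[CH:6]>>O=C1O[C@@H:8]2[CH:7]=[CH:2][C@@:5]1(F)[C:4](C(F)F)=[CH:6]2`. What sits on the reacting atoms of the pyrone? Walk round its ring of six atoms. C5 carries a fluorine, and its two ring neighbours are C2 and the carbonyl carbon. C8 carries a hydrogen, and its two ring neighbours are C7 and the ring oxygen. So one reacting end of the pyrone stands next to the carbonyl group, and the other stands next to the ring oxygen. Between those ends lie C2 and C7, each with one hydrogen. And the alkyne? C4 bears the difluoromethyl group, while C6 bears a hydrogen at the open end of the triple bond. Now pair the atoms as the labels pair them. C5-C4 joins the carbon with the fluorine to the carbon with the difluoromethyl group, and C8-C6 joins two carbons that each carry a hydrogen.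

The step drawn here, read from left to right, is a Diels-Alder reaction of a 2-pyrone with an alkyne.

Which bonds change, then? Two bonds form, C5-C4 and C8-C6, and the drawing shows none breaking. The rest of the change lies in the bonds between the reacting atoms. In the pyrone as drawn, C5-C2 and C7-C8 are double bonds, and each drops to a single bond. C2-C7 rises to a double bond. C4-C6, the triple bond of the alkyne, drops to a double bond.

What do you have at the end? C5 now has four neighbours: the fluorine, the carbonyl carbon, C2 and C4. C8 also has four: its hydrogen, the ring oxygen, C7 and C6. These two carbons are joined by three links of two atoms each. One link is C2 and C7, now doubly bonded. One is C4 and C6, also doubly bonded, with the difluoromethyl group on C4 and the hydrogen on C6. The third is the carbonyl carbon and the ring oxygen, which stay bonded to each other as they were in the pyrone. Two molecules have become one, and every atom of both is still there.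

At B3LYP-D3(BJ)/def2-SVP in the gas phase: electronic energies, counted from the complex of the two partners; a bond's progress is the share made of its change in Wiberg bond order between the path's two ends. The step has a barrier of 22.2 kcal/mol and a reaction energy of -34.8 kcal/mol. The saddle point in numbers: C5-C4 2.33 Å (bond order 0.26) and C8-C6 2.15 Å (bond order 0.37). On the mean the two forming bonds have come 32% of their way at the saddle point; the 375 steps of its class computed alike show a median of 33%, eight of ten between 31% and 34%: this step lies at the lower edge of that span, within a point of its end. Up to a reaction energy of -32.2 kcal/mol, their median, these steps make up the more downhill half, with saddle points at a median of 32%; the other half at 34%: in this class the bonds have come less far at the saddle points of the more downhill steps; this step is of the more downhill half. The 167 classes computed alike, cut in three by their median reaction energies: in the most downhill third (-107.9 kcal/mol to -35.0 kcal/mol) the classes' saddle points lie at a median of 26%, in the middle third at 39%, in the third at the uphill end (-7.8 kcal/mol to +38.4 kcal/mol) at 51%; this step's class, at -32.2 kcal/mol, is of the middle third; for related steps textbooks know this direction, the more downhill the earlier the saddle point, as the Hammond postulate. On a next step of this step's class allow for 2 points to either side of the class's median: eight of ten or more of its steps lie within that; less far the more downhill that next step is.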